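`CO[B:3](OC)[CH2:6][CH:1]=[CH2:8].C=C[CH:9]=[O:4]`

Two methoxy groups sit on boron, B3, in `CO[B:3](OC)[CH2:6][CH:1]=[CH2:8]`, the dimethyl ester of allylboronic acid. The third bond from B3 runs to the methylene carbon C6 of an allyl chain, which ends in the double bond from C1 to the terminal methylene carbon C8. In `C=C[CH:9]=[O:4]`, acrolein, a vinyl group sits on the aldehyde carbon C9, which also bears one hydrogen and a double bond to O4. The product side holds one molecule, `C=C[C@@H:9]([CH2:8][CH:1]=[CH2:6])[O:4][B:3](OC)OC`. As drawn, from left to right, this step is an allylboration of an aldehyde. On the product side C8-C9 is a new bond and B3-O4 is another, while C6-B3 is lost. The allyl chain is now held by C8, the end that had no bond to boron. C8-C1 drops to a single bond, C1-C6 rises to a double bond, and C6 is the terminal methylene carbon of the product. O4-C9 drops to a single bond. C9 carries four different groups, namely hydrogen, the vinyl group, O4 and the methylene carbon C8, and it is drawn with one configuration. B3 has three oxygens on it, O4 and those of the two methoxy groups, and no carbon. By reaction energy is meant the difference between the separate, relaxed molecules of the two sides; one set of geometries, optimised at B3LYP-D3(BJ)/def2-SVP, serves both levels; electronic energies in the gas phase are used throughout. For this step the calculation gives a reaction energy of -43.8 kcal/mol at M06-2X/def2-TZVP and of -41.3 kcal/mol at ωB97M-V/def2-TZVP: a shift of +2.5 kcal/mol. For this class (98 counted steps), the median shift is +2.6 kcal/mol and eight of ten fall between +2.1 kcal/mol and +3.1 kcal/mol; this step is among those counted and lies inside that span. For a further step of this class, add 2.6 kcal/mol to its reaction energy at M06-2X/def2-TZVP to estimate the one at ωB97M-V/def2-TZVP, give or take 0.5 kcal/mol, as far as that span reaches from the median; such a margin covers the move from one level to the other and says nothing of the error left at the second. Applied to this step, the rule turns -43.8 kcal/mol into -41.2 kcal/mol (plus 2.6 kcal/mol); at ωB97M-V/def2-TZVP the calculation gives -41.3 kcal/mol, a gap of 0.1 kcal/mol, inside the margin.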